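`CO[B:3](OC)[CH2:7][C:5](C(F)(F)F)=[O:9]`

Two methoxy groups sit on B3, which also carries the methylene carbon C7. Next to C7 stands C5, which bears a trifluoromethyl group and the carbonyl oxygen O9. The reaction as drawn is `CO[B:3](OC)[CH2:7][C:5](C(F)(F)F)=[O:9]>>CO[B:3](OC)[O:9][C:5](C(F)(F)F)=[CH2:7]`. The step drawn here, read from left to right, is a 1,3-shift of boron from carbon to oxygen in an alpha-boryl ketone. B3-O9 forms and B3-C7 breaks, while C7-C5 rises to a double bond and C5-O9 drops to a single bond.

The forecaster reasoned that the two methoxy groups would donate into the boron p orbital and blunt the Lewis acidity of B3. That damping should push the barrier up. The trifluoromethyl group on C5 should also lower the basicity of O9 and weaken its attraction to boron. The forecaster judged the shift itself inherently facile, and it reasoned that this would offset the damped acidity in the barrier. The forecaster reasoned that the lone pair of O9 reaching for the vacant orbital on B3 would drive the shift. B3-O9 should then be noticeably formed before B3-C7 is seriously weakened. The forecaster argued that the geometry of the reacting atoms would force both bond changes to be substantial at the saddle point. The transition state should then lie near the middle of the path. The path should run in a single stage.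

The level is B3LYP-D3(BJ)/def2-SVP in the gas phase and the energies are given in electronic energy, unless something else is named; a barrier is counted from the minimum at the reactant end of the path. By bond order is meant the Wiberg bond order in the IAO basis. Where on the path does the transition state lie? The transition state comes at 48% of the stretch of the path in which the bonds change. The two bonds to watch are B3-O9 and B3-C7: at 51% of the stretch of the path in which the bonds change the electronic energy at B3LYP-D3(BJ)/def2-SVP in the gas phase is 30.9 kcal/mol above the minimum at the reactant end of the path, with B3-O9 at 1.64 Å (bond order 0.59), B3-C7 at 1.91 Å (0.46). The blind forecast that the transition state would be central holds: the two forming and breaking bonds have made 49% of their change in bond order at the transition state, on average: by that measure (under 40% early, over 60% late) it is central; where it lies on the way, in per cent of the stretch, is another measure.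

Do B3-O9 and B3-C7 change together or one after the other? B3-O9 is half changed at 45% of the stretch of the path in which the bonds change, and B3-C7 is half changed at 51% of that stretch. On the sequence, the blind forecast that B3-O9 would change before B3-C7 along the path has the numbers leaning its way: they put B3-O9 ahead, though not by enough on every measure for a firm call. The forecast that the path would run in one stage holds: the path has a single stage.

How high is the climb to the transition state? It comes out as a barrier of 30.2 kcal/mol in electronic energy above the minimum at the reactant end of the path at ωB97M-V/def2-TZVP//B3LYP-D3(BJ)/def2-SVP in the gas phase. Beside it stands a barrier of 31.3 kcal/mol in electronic energy above the minimum at the reactant end of the path at B3LYP-D3(BJ)/def2-SVP in the gas phase. The blind forecast of 20.0 kcal/mol for the barrier in electronic energy above the minimum at the reactant end of the path at B3LYP-D3(BJ)/def2-SVP in the gas phase was 11.3 kcal/mol too low.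

Then, for the same two bonds B3-O9 and B3-C7, at 99% of the stretch of the path in which the bonds change the electronic energy at B3LYP-D3(BJ)/def2-SVP in the gas phase is 1.1 kcal/mol above the minimum at the reactant end of the path, with B3-O9 at 1.41 Å (bond order 0.91), B3-C7 at 2.53 Å (0.03). At 99% of that stretch the path is not yet at its end: the energy there lies 14.0 kcal/mol above the minimum at the product end of the path. The calculation gives a -12.9 kcal/mol reaction energy in electronic energy between the minima at the two ends of the path at B3LYP-D3(BJ)/def2-SVP in the gas phase.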